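How much of the product already exists at the saddle point of this step? I start from the drawing: `CS(=O)(=O)[N:6]=[N+:7]=[N-:1].CCC[CH:4]=[CH2:8]>>CCC[C@H:4]1[N:1]=[N:7][N:6](S(C)(=O)=O)[CH2:8]1`. The step drawn here, read from left to right, is a 1,3-dipolar cycloaddition of an azide to an alkene. Partner A is `CS(=O)(=O)[N:6]=[N+:7]=[N-:1]`, which bears N1, N6 and N7, and partner B is `[CH2:8]=[CH:4]CCC`, which bears C4 and C8.

I read the labels. N7 stands between N6 and N1. N6 carries the methylsulfonyl group. C4 carries the propyl chain, and C8 is a methylene end. Now the changes. N6-C8 forms. N1-C4 forms. The product holds a five-membered ring. N6-N7 drops to a single bond. C8-C4 drops to a single bond.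

So I go to the saddle point. How long are the two new bonds there? The optimised structure has lengths of 2.17 Å for N6-C8 and 2.15 Å for N1-C4 at the transition state. For scale, the product has an N6-C8 distance of 1.47 Å at the product end of the path and an N1-C4 distance of 1.49 Å. Is this a true saddle point? It has a single imaginary frequency of 396i cm-1. How is that motion shared between the two bonds? N6-C8 makes up 49% of the stretching of the two forming bonds in the imaginary mode, and N1-C4 makes up 51% of the stretching of the two forming bonds in the imaginary mode.

Lengths alone are too coarse for me, so I need a second measure. By bond order is meant the Wiberg bond order in the IAO basis, by charge the IAO charge, at B3LYP-D3(BJ)/def2-SVP. Does one new bond stand apart from the other? The bond order of N6-C8 at the transition state, 0.32, and that of N1-C4, 0.35, are about the same. How far has each come? N6-C8 has covered 33% of the way to its product bond order at the transition state, and N1-C4 has covered 36% of the way to its product bond order. I take the mean: on average the two forming bonds stand at 35% of their change in bond order. That gives me the position. The transition state is early. Along the path the bonds change in one stage.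

What about the bonds of the two partners themselves? The saddle point has N6-N7 with a bond order of 1.34 at the transition state, C8-C4 with a bond order of 1.55 and N7-N1 with a bond order of 2.16. Which way does charge move? Partner A has taken up 0.12 e of charge at the transition state, and partner B has given up 0.12 e of charge at the transition state.

Now I turn to the height. What follows is electronic energy at ωB97M-V/def2-TZVP on geometries from B3LYP-D3(BJ)/def2-SVP in the gas phase, with each barrier counted from the separated molecules, wherever nothing else is named. The climb comes out as a barrier of 19.2 kcal/mol in electronic energy above the separated molecules at ωB97M-V/def2-TZVP//B3LYP-D3(BJ)/def2-SVP in the gas phase. Where does the step end? It ends with a -31.5 kcal/mol reaction energy in electronic energy between the separate, relaxed molecules of the two sides at ωB97M-V/def2-TZVP//B3LYP-D3(BJ)/def2-SVP in the gas phase.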